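Look at the groups on the reacting atoms in this reaction: `Clc1ccccc1[C@@:4]12[CH:3]=[CH:10][C@@H:1]([CH:11]=[CH:2]1)[CH2:9][CH2:8]2>>Clc1ccccc1-[c:4]1[cH:3][cH:10][cH:1][cH:11][cH:2]1.[CH2:9]=[CH2:8]`. As drawn, from left to right, this step is a retro-Diels-Alder loss of an alkene from a bicyclooctadiene to an arene. What does C4 carry? You see a chlorophenyl group there, with the chlorine on the ring carbon next to the point of attachment. The other bridgehead, C1, carries one hydrogen. Between these two bridgeheads you can count three bridges. C3 and C10 are joined by a double bond, C2 and C11 are joined by a double bond, and C8 and C9 are two methylene groups joined by a single bond. Which atom stands on which bridgehead? C3, C2 and C8 are bonded to C4, while C10, C11 and C9 are bonded to C1. Each of the four alkene carbons bears one hydrogen, and the two methylene groups bear hydrogens alone. Any two bridges make a six-membered ring with the bridgeheads, which gives three such rings in the drawing.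

Which bonds change? C4-C8 breaks and C1-C9 breaks, so the saturated bridge comes away from both bridgeheads. C9-C8 rises to a double bond, and that gives ethene, `C=C`. What is new in the other product, `Clc1ccccc1-[c:4]1[cH:3][cH:10][cH:1][cH:11][cH:2]1`? It has a benzene ring made of C4, C3, C10, C1, C11 and C2. C4-C3, C4-C2, C10-C1 and C1-C11 gain double-bond character, and C3-C10 and C11-C2, drawn as double bonds in the reactant, are now bonds of that ring. C4 keeps the chlorophenyl group, and the other five ring carbons each bear one hydrogen. Counted from the reactant at its lowest located minimum: electronic energies, gas phase, geometries from B3LYP-D3(BJ)/def2-SVP throughout. -0.5 kcal/mol: by so much this step's barrier moves from B3LYP/def2-SVP, 29.5 kcal/mol, to B3LYP-D3(BJ)/def2-SVP, 29.0 kcal/mol. For that change the class's median is -1.0 kcal/mol over 78 steps computed alike; eight of ten lie between -1.5 kcal/mol and -0.8 kcal/mol; this step lies over the upper end of that span. Add the class's median to a barrier at B3LYP/def2-SVP: in eight of ten or more of these steps the sum lay within 0.5 kcal/mol of the barrier at B3LYP-D3(BJ)/def2-SVP; on a next step of the class allow for as much. Tried on this step: 28.5 kcal/mol expected, 29.0 kcal/mol found at B3LYP-D3(BJ)/def2-SVP: off by 0.5 kcal/mol, inside the allowance.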